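`CS(=O)(=O)[C:5]([CH:4]=[CH2:6])=[CH2:3].NC(=O)[CH:7]=[CH2:8]`

Two new bonds have to be made here, C6-C8 and C3-C7, and nothing is broken outright. The diene is `CS(=O)(=O)[C:5]([CH:4]=[CH2:6])=[CH2:3]`, with the methylsulfonyl group on C5. Its partner is the acrylamide `NC(=O)[CH:7]=[CH2:8]`, with the amide group on C7. C6 and C3 are the two methylene ends of the diene. C8 is the methylene end of the alkene. As the ring closes, C6-C4 drops to a single bond, C5-C3 drops to a single bond and C8-C7 drops to a single bond, while C4-C5 rises to a double bond. The product is the cyclohexene `CS(=O)(=O)[C:5]1=[CH:4][CH2:6][CH2:8][C@H:7](C(N)=O)[CH2:3]1`, in which the amide-bearing C7 is joined to C3.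

At the saddle point the reacting atoms form a ring of six atoms, with the diene s-cis and the approach exo. The saddle point and the minima on both sides of it were optimised at B3LYP-D3(BJ)/def2-SVP in the gas phase, and each of the other levels is a single point on those geometries.

What does a bench chemist want from such a result? How high is the barrier, and how far does that number depend on the level named next to it? One convention comes before any energy: unless something else is named, an energy here is an electronic energy at B3LYP-D3(BJ)/def2-SVP in the gas phase, and a barrier is counted from the separated molecules.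

The shifts come before the barriers themselves, one level after another by name. To start with, going from B3LYP-D3(BJ)/def2-SVP to B3LYP/6-31G(d)//B3LYP-D3(BJ)/def2-SVP, in electronic energy in the gas phase, raises the barrier, counted from the separated molecules, by 8.9 kcal/mol. As the second change of level, going from B3LYP-D3(BJ)/def2-SVP to B3LYP-D3(BJ)/def2-TZVP//B3LYP-D3(BJ)/def2-SVP, in electronic energy in the gas phase, raises the barrier, counted from the separated molecules, by 3.5 kcal/mol. As the third, going from B3LYP-D3(BJ)/def2-SVP to M06-2X/6-31G(d)//B3LYP-D3(BJ)/def2-SVP, in electronic energy in the gas phase, raises the barrier, counted from the separated molecules, by 2.5 kcal/mol. Two levels are still open. For one of them, going from B3LYP-D3(BJ)/def2-SVP to PBE0-D3(BJ)/def2-SVP//B3LYP-D3(BJ)/def2-SVP, in electronic energy in the gas phase, lowers the barrier, counted from the separated molecules, by 1.8 kcal/mol. For the other, going from B3LYP-D3(BJ)/def2-SVP to PBE0-D3(BJ)/def2-TZVP//B3LYP-D3(BJ)/def2-SVP, in electronic energy in the gas phase, moves the barrier, counted from the separated molecules, by 0.6 kcal/mol, which counts as about the same.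

Now the barriers, in the same order. The optimised structures themselves have a barrier of 6.1 kcal/mol in electronic energy above the separated molecules at B3LYP-D3(BJ)/def2-SVP in the gas phase. The single points begin with a barrier of 15.0 kcal/mol in electronic energy above the separated molecules at B3LYP/6-31G(d)//B3LYP-D3(BJ)/def2-SVP in the gas phase. Next stands a barrier of 9.5 kcal/mol in electronic energy above the separated molecules at B3LYP-D3(BJ)/def2-TZVP//B3LYP-D3(BJ)/def2-SVP in the gas phase. The third single point comes out as a barrier of 8.5 kcal/mol in electronic energy above the separated molecules at M06-2X/6-31G(d)//B3LYP-D3(BJ)/def2-SVP in the gas phase. The remaining pair opens with a barrier of 4.3 kcal/mol in electronic energy above the separated molecules at PBE0-D3(BJ)/def2-SVP//B3LYP-D3(BJ)/def2-SVP in the gas phase. It closes with a barrier of 6.6 kcal/mol in electronic energy above the separated molecules at PBE0-D3(BJ)/def2-TZVP//B3LYP-D3(BJ)/def2-SVP in the gas phase.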